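In `C[C@@H:1]1[CH2:6][C:4]([N+](=O)[O-])=[N:5]1>>C/[CH:1]=[N:5]/[C:4]([N+](=O)[O-])=[CH2:6]`, which bonds have to be made and broken, and how high is the barrier of this step?

As drawn, from left to right, this step is a four-electron ring opening of a 1-azetine.

C6-C1 is the one bond that has to be broken, and no bond forms between atoms that were unbonded. The three others, C6-C4, C4-N5 and N5-C1, are bonds already in the ring, and each of them changes its order.

Look at the left-hand side of the arrow. The ring there has four atoms: C1, C6, C4 and N5. C1 carries one hydrogen and a methyl group, and it is the stereocentre of the molecule, drawn with a defined configuration. C6 is a ring methylene, bonded to C1 and C4. C4 carries the nitro group, whose nitrogen bears a formal positive charge and one of whose oxygens bears a formal negative charge. C4 is also joined to N5 by the one double bond of the ring. N5 bears neither a hydrogen nor a substituent, and its single bond to C1 closes the ring.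

Now the changes. C6-C1 breaks, and the ring opens. C6-C4 rises to a double bond. C4-N5 drops to a single bond. N5-C1 rises to a double bond.

The molecule on the right is an open chain. New in it are a terminal methylene at C6 and a carbon-nitrogen double bond, drawn E, between C1 and N5. C1 now bears the methyl group, one hydrogen and that double bond, and the stereocentre is gone. The nitro group stands on C4 on both sides of the arrow.

Counted from the reactant at its lowest located minimum: electronic energies, gas phase, geometries from B3LYP-D3(BJ)/def2-SVP throughout.

The barrier of this step: 30.5 kcal/mol at B3LYP/def2-SVP; 30.4 kcal/mol at B3LYP-D3(BJ)/def2-SVP; the move, -0.1 kcal/mol.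

Of its class 328 steps are computed alike: for them that move has a median of -0.3 kcal/mol, and eight of ten lie between -1.3 kcal/mol and +0.3 kcal/mol: this step lies inside that span.

A small median move, -0.3 kcal/mol: on a next step of this class computed alike allow for 1.0 kcal/mol around the barrier at B3LYP/def2-SVP with the median added: so near the sum came to the barrier at B3LYP-D3(BJ)/def2-SVP in eight of ten or more of these steps.

This step's own sum, 30.2 kcal/mol, misses its barrier at B3LYP-D3(BJ)/def2-SVP by 0.2 kcal/mol: within the allowance.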